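Bonds to track in `CC(C)(C)O[C:8]1=[CH:3][C@H:2](C)[N:9]=[N:5][CH2:4]1>>CC(C)(C)O[C:8](/[CH:3]=[CH:2]/C)=[CH2:4].[N:5]#[N:9]`: C2-N9 and C4-N5 break, the two links that hold the nitrogen pair in the ring. C2-C3 rises to a double bond, C8-C4 rises to a double bond, C3-C8 drops to a single bond, and N5-N9 ends up as the triple bond of dinitrogen.

Reading the left side: the ring as drawn has six atoms, C8, C3, C2, N9, N5 and C4. C8 carries the tert-butoxy group, C2 carries the methyl group, and C4 is the methylene of the ring. On the right side there is one molecule of dinitrogen and an open chain, with no ring left, where C8 still holds the tert-butoxy group and the double bonds sit at C8-C4 and C2-C3.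

As drawn, from left to right, this step is a retro-Diels-Alder loss of dinitrogen from a 3,6-dihydropyridazine to a diene.

The saddle point for this step and the minima on both sides were optimised at B3LYP-D3(BJ)/def2-SVP in the gas phase. Every other level in these notes is a single point on those geometries. Open questions for later me: how high is the barrier at the geometry's own level, what does each other level do to that number on the same structures, and what does the reaction energy come to at each level? Convention for everything below: unless something else is named, an energy here is an electronic energy at B3LYP-D3(BJ)/def2-SVP in the gas phase, and a barrier is counted from the reactant at its lowest located minimum.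

Shifts come before barriers, with the geometry's own level as the reference each time. Start with the one level whose name opens like the reference's: set against B3LYP-D3(BJ)/def2-SVP, B3LYP/6-31G(d)//B3LYP-D3(BJ)/def2-SVP lowers the barrier, counted from the reactant at its lowest located minimum, by 1.3 kcal/mol, both in electronic energy in the gas phase. Now a pair of levels with one name and two basis sets. For the opening member of the pair, set against B3LYP-D3(BJ)/def2-SVP, M06-2X/6-311+G(d,p)//B3LYP-D3(BJ)/def2-SVP raises the barrier, counted from the reactant at its lowest located minimum, by 1.2 kcal/mol, both in electronic energy in the gas phase. For its partner, set against B3LYP-D3(BJ)/def2-SVP, M06-2X/def2-TZVP//B3LYP-D3(BJ)/def2-SVP raises the barrier, counted from the reactant at its lowest located minimum, by 1.3 kcal/mol, both in electronic energy in the gas phase. Two names remain. Taking the next one, set against B3LYP-D3(BJ)/def2-SVP, PBE0-D3(BJ)/def2-SVP//B3LYP-D3(BJ)/def2-SVP raises the barrier, counted from the reactant at its lowest located minimum, by 3.9 kcal/mol, both in electronic energy in the gas phase. Closing the round, set against B3LYP-D3(BJ)/def2-SVP, ωB97X-D/6-311+G(d,p)//B3LYP-D3(BJ)/def2-SVP raises the barrier, counted from the reactant at its lowest located minimum, by 3.3 kcal/mol, both in electronic energy in the gas phase.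

Now the barriers themselves, in the same order, with the reference at the head. The step opens the round with a 9.4 kcal/mol barrier in electronic energy above the reactant at its lowest located minimum at B3LYP-D3(BJ)/def2-SVP in the gas phase. Next in the order comes an 8.1 kcal/mol barrier in electronic energy above the reactant at its lowest located minimum at B3LYP/6-31G(d)//B3LYP-D3(BJ)/def2-SVP in the gas phase. The pair with two basis sets starts with a 10.6 kcal/mol barrier in electronic energy above the reactant at its lowest located minimum at M06-2X/6-311+G(d,p)//B3LYP-D3(BJ)/def2-SVP in the gas phase. Its partner gives a 10.8 kcal/mol barrier in electronic energy above the reactant at its lowest located minimum at M06-2X/def2-TZVP//B3LYP-D3(BJ)/def2-SVP in the gas phase. Then comes a 13.3 kcal/mol barrier in electronic energy above the reactant at its lowest located minimum at PBE0-D3(BJ)/def2-SVP//B3LYP-D3(BJ)/def2-SVP in the gas phase. The round closes on a 12.8 kcal/mol barrier in electronic energy above the reactant at its lowest located minimum at ωB97X-D/6-311+G(d,p)//B3LYP-D3(BJ)/def2-SVP in the gas phase.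

Last question: the two sides of the reaction as a whole, the same six levels in the same order. The reference entry is a reaction energy in electronic energy between the separate, relaxed molecules of the two sides at B3LYP-D3(BJ)/def2-SVP in the gas phase that comes to -33.2 kcal/mol. Next stands a reaction energy in electronic energy between the separate, relaxed molecules of the two sides at B3LYP/6-31G(d)//B3LYP-D3(BJ)/def2-SVP in the gas phase that comes to -36.4 kcal/mol. The pair gives a reaction energy in electronic energy between the separate, relaxed molecules of the two sides at M06-2X/6-311+G(d,p)//B3LYP-D3(BJ)/def2-SVP in the gas phase that comes to -37.4 kcal/mol. Its partner has a reaction energy in electronic energy between the separate, relaxed molecules of the two sides at M06-2X/def2-TZVP//B3LYP-D3(BJ)/def2-SVP in the gas phase that comes to -39.0 kcal/mol. Then there is a reaction energy in electronic energy between the separate, relaxed molecules of the two sides at PBE0-D3(BJ)/def2-SVP//B3LYP-D3(BJ)/def2-SVP in the gas phase that comes to -25.5 kcal/mol. The final entry is a reaction energy in electronic energy between the separate, relaxed molecules of the two sides at ωB97X-D/6-311+G(d,p)//B3LYP-D3(BJ)/def2-SVP in the gas phase that comes to -34.7 kcal/mol.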